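Which groups sit on or next to the reacting atoms? The left side holds `C[C:7](=[O:2])[CH:8]=[C:6]=[O:5]` and `FC(F)C[CH:3]=[O:4]`; the right side holds `C[C:7]1=[CH:8][C:6](=[O:5])[O:4][C@@H:3](CC(F)F)[O:2]1`.

The step drawn here, read from left to right, is a [4+2] cycloaddition of an alpha-oxoketene with a carbonyl compound to a 1,3-dioxin-4-one.

What does the oxoketene carry? C6 is the central carbon of its ketene unit. One atom along, past C8, stands the ketone carbon C7, which bears the oxygen O2 and a methyl group.

What does the aldehyde carry? Its carbonyl carbon C3 bears a methylene group, and that methylene group ends in a difluoromethyl group. O4 is the carbonyl oxygen.

Which bonds are new on the product side? The ketone oxygen O2 joins the aldehyde carbon C3, and O2-C3 forms. The aldehyde oxygen O4 joins the ketene carbon C6, and C6-O4 forms. Two bonds form, and no bond breaks as drawn.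

What becomes of the double bonds between the reacting atoms? C3-O4 drops to a single bond. O2-C7 drops to a single bond. C8-C6 drops to a single bond. C7-C8 rises to a double bond.

What does the right side hold? The product is one molecule with a ring of six atoms. C3 stands between O2 and O4 as a stereocentre, drawn with one configuration.

Everything here is at B3LYP-D3(BJ)/def2-SVP in the gas phase, the geometries and harmonic frequencies too; throughout this class two molecules become one; for both reaction energies the reactant side's energy is taken off the product side's: a difference between the separate, relaxed molecules of the two sides. This step's reaction energy: -35.7 kcal/mol in electronic energy, -30.0 kcal/mol with zero-point energy; the correction is +5.7 kcal/mol. Zero-point energy is what vibrations hold even at absolute zero; two molecules end as one, so free motion has turned into further vibrations, and the product side holds more zero-point energy. Over all 22,029 computed steps in which two molecules become one, whatever their class, none larger than 28 non-hydrogen atoms, the middle one of the corrections is +4.5 kcal/mol; four in five stay between +3.4 kcal/mol and +5.6 kcal/mol; where no class is known, add 4.5 kcal/mol to the electronic reaction energy and keep a margin of 1.1 kcal/mol. That margin comes from the classes counted, most of them cycloadditions, and holds less often outside them. For the 473 steps counted in this class alone the correction has a median of +5.1 kcal/mol and spans +4.4 kcal/mol to +6.4 kcal/mol in four cases of five; the step told here stands inside that range. For a further step of the class: add 5.1 kcal/mol to its electronic reaction energy to obtain the one with zero-point energy; margin 1.3 kcal/mol, as far as that range reaches from the median; both margins are on the correction between the two kinds of energy, neither on the level's own error. For this step the count of molecules alone leads to -31.2 kcal/mol, the calculation to -30.0 kcal/mol: a gap of 1.2 kcal/mol, outside the count's margin of 1.1 kcal/mol. The class's rule, worked likewise: -35.7 kcal/mol plus 5.1 kcal/mol gives -30.6 kcal/mol, 0.6 kcal/mol from the computed -30.0 kcal/mol, inside the class's margin of 1.3 kcal/mol; of the two the class's rule lands nearer.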